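What can be said about this barrier before anything is computed for this molecule? A chemist with only the drawings in hand begins by reading them. The starting material is `CN[C@H](C#N)CO`, written with labels as `C[NH:1][C@H:2](C#N)CO`. The nitrogen N1 carries a methyl group and one hydrogen of its own. Its neighbour C2 carries the cyano group, the hydroxymethyl arm and the hydrogen H2. The product is `C[NH2+:1][C-:2](C#N)CO`. In it the former H2 sits on N1, which now has a formal positive charge, and C2 is left with a formal negative charge. Two bonds change: N1-H2 forms and C2-H2 breaks. N1 and C2 are direct neighbours. The hydrogen moves from one atom to the next one, and the reacting atoms form a ring of three atoms at the transition state.

With the bond changes known, the reaction can be placed among others that make the same two changes. What do the members share?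

The members of the class share this much: N1-H2 forms, and C2-H2 breaks, from one reactant molecule, in the data set of Grambow, Pattanaik and Green, computed anew at B3LYP-D3(BJ)/def2-SVP. Nothing else is shared by rule. The numbers of the class are counted over 52 of the reactions of this class from the data set of Grambow, Pattanaik and Green that we have computed anew, drawn by lot, each with a path of our own that joins its two ends.

An energy needs its convention. For what comes next, the level is ωB97M-V/def2-TZVP//B3LYP-D3(BJ)/def2-SVP in the gas phase and the energies are given in electronic energy, unless something else is named; a barrier is counted from the minimum at the reactant end of the path.

How well does such a card do when it is asked about its own members? Tested that way, it shows a mean absolute error of 8.9 kcal/mol for the card's own estimate of the barrier in electronic energy (the median of the other members), each member left out in turn. That is the yardstick to carry along when the card speaks for a molecule it has not seen.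

Where does the class itself lie? The anchor is a median barrier of the class of 75.6 kcal/mol in electronic energy above the minimum at the reactant end of the path. It is a median, and it is not this reaction's barrier. Beside it stands a median reaction energy of the class of 51.0 kcal/mol in electronic energy.

Now the card is turned on the molecule at hand. In that test, the class card's estimate of 75.8 kcal/mol for the barrier in electronic energy above the minimum at the reactant end of the path at ωB97M-V/def2-TZVP//B3LYP-D3(BJ)/def2-SVP in the gas phase, made without this reaction, came out 11.7 kcal/mol too high.

What does the molecule's own path look like? The calculation for this hydrogen shift finds a barrier of 64.1 kcal/mol in electronic energy above the minimum at the reactant end of the path at ωB97M-V/def2-TZVP//B3LYP-D3(BJ)/def2-SVP in the gas phase. For the step from amine to the charge-separated product it comes out with a reaction energy of 35.8 kcal/mol in electronic energy between the minima at the two ends of the path at ωB97M-V/def2-TZVP//B3LYP-D3(BJ)/def2-SVP in the gas phase. On the position of the saddle point along the path, the transition state is central.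

The lengths come next, and the same game can be played with them. How long are the two changing bonds at the saddle points of the class? For the forming bond the spread runs between a 10th-percentile N1-H2 length of 1.12 Å at the transition states of the class and a 90th-percentile N1-H2 length of 1.25 Å. For the breaking bond the card has a median C2-H2 length of 1.39 Å and a 90th-percentile C2-H2 length of 1.57 Å.

For the bond to nitrogen in this molecule, the class card's estimate of 1.18 Å for N1-H2 at the transition state, made without this reaction, came out 0.01 Å too short. For the bond to carbon, the class card's estimate of 1.39 Å for C2-H2 at the transition state, made without this reaction, came out 0.02 Å too long. The optimised saddle point of this reaction itself has lengths of 1.19 Å for N1-H2 and 1.37 Å for C2-H2 at the transition state.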